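Start with the groups at the reacting atoms, straight off the drawing: `CO[C:7]([O:4][CH2:9][C:2](c1ccc(C#N)cc1)=[CH2:1])=[S:8]>>CO[C:7](=[O:4])[S:8][CH2:1][C:2](c1ccc(C#N)cc1)=[CH2:9]`. A methoxy group sits on C7, the carbon between O4 and S8. C2, the central carbon of the allylic unit, carries a benzene ring with a cyano group para to the point of attachment. C9 and C1, the two ends of that unit, are unsubstituted methylene carbons on both sides of the arrow.

As drawn, from left to right, this step is a [3,3] rearrangement of an O-allylic thiono compound to the S-allylic thiolo compound, drawn as one step.

The molecule on the left, `[CH2:1]=[C:2]([CH2:9][O:4][C:7](=[S:8])OC)c1ccc(C#N)cc1`, is a thiono carbonate: the allylic chain hangs on O4 through C9, and C1 is the terminal carbon of the alkene. The molecule on the right, `[CH2:9]=[C:2]([CH2:1][S:8][C:7](=[O:4])OC)c1ccc(C#N)cc1`, is its isomer, a thiolo carbonate: the chain hangs on S8 through C1, and C9 is now the terminal alkene carbon.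

New on the product side is S8-C1, the carbon-sulfur bond between the sulfur on C7 and the former alkene terminus. Gone is O4-C9, the carbon-oxygen bond that tied the chain to its original heteroatom. At the C7 end, C7-O4 rises to a double bond and S8-C7 drops to a single bond. In the allylic unit, C9-C2 rises to a double bond and C2-C1 drops to a single bond. Neither end of the allylic unit keeps its old partner: C9 ends up with no bond to a heteroatom, and C1 ends up bonded to S8.

In this class one molecule becomes another; geometries, harmonic frequencies and energies are all computed at B3LYP-D3(BJ)/def2-SVP in the gas phase; a reaction energy here is the product side's energy less the reactant side's, taken between the reactant and the product, each at its lowest located minimum; each species counts as an ideal gas at 1 atm, 298.15 K. In electronic energy the reaction energy is -15.3 kcal/mol, in free energy -15.9 kcal/mol: this step's correction comes to -0.6 kcal/mol. Class aside, over 14,077 computed steps in which one molecule becomes another, none larger than 26 non-hydrogen atoms, the median correction is 0.0 kcal/mol, four in five from -1.7 kcal/mol to +2.8 kcal/mol; without a class to go by, the estimate is the electronic reaction energy itself, give or take 2.8 kcal/mol. Among 344 counted steps of this class the median correction is -1.0 kcal/mol; -1.8 kcal/mol to -0.2 kcal/mol holds four in five; the step told here stands inside that range. For a further step of the class: take 1.0 kcal/mol off its electronic reaction energy to obtain the one in free energy; margin 0.8 kcal/mol, as far as that range reaches from the median; what the margin covers is the correction's spread, not the error of a reaction energy. Here the rule by the count of molecules leaves -15.3 kcal/mol as it stands, and the calculation gives -15.9 kcal/mol: a gap of 0.6 kcal/mol, inside that rule's margin of 2.8 kcal/mol. The class's rule yields -15.3 kcal/mol less 1.0 kcal/mol, that is -16.3 kcal/mol, and leaves 0.4 kcal/mol to the computed -15.9 kcal/mol: inside the class's margin of 0.8 kcal/mol; here the class's rule comes nearer.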